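`c1cn[cH:4][n:9]c1`

Two bonds have to be dealt with: C4-H4 breaks and N9-H4 forms. That can be read straight from `c1cn[cH:4][n:9]c1>>C1=C[NH:9][C-:4]=[N+]=C1`. In the reactant `c1cn[cH:4][n:9]c1`, a six-membered ring, C4 stands between two ring nitrogens and carries H4; N9 is one of those nitrogens and is bonded directly to C4. The hydrogen therefore passes between two atoms that are themselves joined. In the product `[C-:4]1=[N+]=CC=C[NH:9]1` the ring is still there, N9 carries the former H4, C4 is drawn with a negative formal charge and the other nitrogen next to it with a positive one.

What has to be known before any number is quoted? Where the structures come from. The saddle point and the minima on both sides of it were optimised at B3LYP-D3(BJ)/def2-SVP in the gas phase; the other levels enter as single points on those structures. And what does each energy mean? As a convention, what follows is electronic energy at B3LYP-D3(BJ)/def2-SVP in the gas phase wherever nothing else is named, with each barrier counted from the minimum at the reactant end of the path.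

The sceptic's questions are then plain. How high is the climb for moving H4 from C4 to N9? How does that figure differ when another level evaluates the same stationary points? What separates the two minima in energy?

The shifts are taken before the barriers. For the hydrogen transfer, set against B3LYP-D3(BJ)/def2-SVP, M06-2X/def2-TZVP//B3LYP-D3(BJ)/def2-SVP moves the barrier, counted from the minimum at the reactant end of the path, by 0.4 kcal/mol, which counts as about the same, both in electronic energy in the gas phase. Turning to the next level, set against B3LYP-D3(BJ)/def2-SVP, ωB97M-V/def2-TZVP//B3LYP-D3(BJ)/def2-SVP moves the barrier, counted from the minimum at the reactant end of the path, by 0.0 kcal/mol, which counts as about the same, both in electronic energy in the gas phase.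

Now the barriers themselves, in the same order of levels. For this transfer of H4, the barrier in electronic energy above the minimum at the reactant end of the path in the gas phase, always with the saddle point and the minima on both sides as optimised at B3LYP-D3(BJ)/def2-SVP, comes to 92.2 kcal/mol at B3LYP-D3(BJ)/def2-SVP, 92.6 kcal/mol at M06-2X/def2-TZVP and 92.2 kcal/mol at ωB97M-V/def2-TZVP.

There remains the question of where the product minimum lies relative to the reactant minimum. The geometry's own level yields a reaction energy of 51.1 kcal/mol in electronic energy between the minima at the two ends of the path at B3LYP-D3(BJ)/def2-SVP in the gas phase. The single points that come next give a reaction energy of 50.0 kcal/mol in electronic energy between the minima at the two ends of the path at M06-2X/def2-TZVP//B3LYP-D3(BJ)/def2-SVP in the gas phase. The remaining single points give a reaction energy of 49.0 kcal/mol in electronic energy between the minima at the two ends of the path at ωB97M-V/def2-TZVP//B3LYP-D3(BJ)/def2-SVP in the gas phase.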